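`Cl[C:7]#[N+:4][O-:6].COB(OC)[C:8]#[CH:2]>>COB(OC)[c:8]1[o:6][n:4][c:7](Cl)[cH:2]1`

`C[C:7]#[N+:4][O-:6].COB(OC)[C:8]#[CH:2]>>COB(OC)[c:8]1[o:6][n:4][c:7](C)[cH:2]1`

The two reactions shown share their class: either one, taken from left to right as drawn, is a 1,3-dipolar cycloaddition of a nitrile oxide to an alkyne.

Both the chloro member and the methyl member have the same alkyne on the left-hand side: a triple bond C2-C8, one hydrogen on C2 and a dimethoxyboryl group on C8. The second molecule on that side is, in each member, a nitrile oxide, in which C7 is triply bonded to N4, N4 bears a positive formal charge, and N4 is bonded to O6, which bears a negative one. The right-hand side of each member is a single molecule, with a five-membered ring of the atoms O6, N4, C7, C2 and C8. It has two bonds that the left-hand side lacks: C7-C2 forms and O6-C8 forms. No link between two atoms is gone, yet C7-N4 and C2-C8 are triple bonds no longer, and the formal charges on N4 and O6 are absent. The one group that is changed stands on C7: a chlorine atom in the chloro member, a methyl group in the methyl member. On the left-hand side it is attached to the nitrile oxide carbon C7; on the right-hand side it is attached to the same atom, now a ring carbon between N4 and C2. C7 is itself one of the atoms whose bonds change, so the group stands directly on such an atom on both sides.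

Lower means more negative or less positive, and a lower member is named only where the two differ by more than 1.0 kcal/mol; the structures of reactants and products were optimised once, at B3LYP-D3(BJ)/def2-SVP, and their harmonic frequencies come from that level too; the four reaction energies are computed at B3LYP-D3(BJ)/def2-SVP for the gas phase; right-hand side less left-hand side, taken between the separate, relaxed molecules of the two sides: that is either member's reaction energy; each free energy is that of ideal gases at 1 atm and 298.15 K; both reactions join two molecules into one; the entropy lost with the free motion of two molecules enters only the free energy, with a plus sign.

In electronic energy, -88.6 kcal/mol is computed as the reaction energy of the chloro member, -78.1 kcal/mol as that of the methyl member; the chloro member's reaction energy is the lower of the two, by 10.5 kcal/mol.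

In free energy the reaction energy of the chloro member is -69.5 kcal/mol and that of the methyl member -60.7 kcal/mol: the chloro member is lower in reaction energy by 8.8 kcal/mol.

The difference, the methyl member's reaction energy less the chloro member's, is what a formal exchange would cost or give: the methyl member's reaction forwards together with the chloro member's backwards.

The chloro member's reaction energy shifts by +19.1 kcal/mol between electronic energy and free energy; the methyl member's shifts by +17.4 kcal/mol; that takes the difference from +10.5 kcal/mol to +8.8 kcal/mol: a change of 1.7 kcal/mol.

For this class the count runs over 245 pairs, which draw on 172 reactions: a pair's difference changes by a median of 0.7 kcal/mol, against 17.8 kcal/mol for a reaction energy alone, both as sizes; in eight pairs out of ten the change is 1.3 kcal/mol or less; a lower member can be named in electronic energy in 156 pairs: in free energy the same member is lower in 143, the other in none, and the call is too close in 13; the pairs counted for the class include this pair.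

In the case of one more pair from this class, carry the difference in electronic energy over unchanged; eight times out of ten the difference in free energy lies within 1.3 kcal/mol of that; the ranking is kept in 143 of 156 ranked pairs; a difference changes by 0.7 kcal/mol in the median, a reaction energy on its own shifts by 17.8 kcal/mol: at least twice as much; agreement between the two settings is counted; the accuracy of the harmonic treatment is a separate matter.

Held against that rule, this pair's difference changes by 1.7 kcal/mol, outside the rule's 1.3 kcal/mol; the chloro member stays the lower member, in electronic energy and in free energy.

How often such an estimate holds was counted on some computed cases of the class; for further cases it may hold less often.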